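We start with what sits on the reacting atoms of `c1ccc([C:9]#[N+:1][S-:7])cc1`: a phenyl group on C9, which is triply bonded to N1, while N1 carries the positive formal charge and S7, at the other end, the negative one. In `C[C:2]#[C:4]C1OCCO1` the triple bond runs between C2 and C4, with a methyl group on C2 and, on C4, a five-membered ring holding two oxygen atoms. The product as drawn is `C[c:2]1[c:9](-c2ccccc2)[n:1][s:7][c:4]1C1OCCO1`. Two bonds form, C9-C2 and S7-C4, and C2, C9, N1, S7 and C4 make up the new ring of the product.

The step drawn here, read from left to right, is a 1,3-dipolar cycloaddition of a nitrile sulfide to an alkyne.

How high is the barrier of this step? And what number stands for that barrier as we pass from the bare electronic energy to the other kinds of energy?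

Unless the sentence names something else, read every energy as electronic energy at ωB97M-V/def2-TZVP on geometries from B3LYP-D3(BJ)/def2-SVP in the gas phase and every barrier as measured from the separated molecules. On that footing, the calculation finds an 11.5 kcal/mol barrier at ωB97M-V/def2-TZVP//B3LYP-D3(BJ)/def2-SVP in the gas phase, in electronic energy, above the separated molecules.

Zero-point energy is the next term on our board, and with it we write a 12.2 kcal/mol barrier at ωB97M-V/def2-TZVP//B3LYP-D3(BJ)/def2-SVP in the gas phase, in electronic energy with zero-point energy, above the separated molecules. Going from electronic energy to electronic energy with zero-point energy at B3LYP-D3(BJ)/def2-SVP in the gas phase moves the barrier, counted from the separated molecules, by 0.7 kcal/mol: the two values count as about the same.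

The enthalpy of activation is the heat that has to be taken up at constant pressure to bring the reactants to the saddle point. For this step we have an 11.8 kcal/mol barrier at ωB97M-V/def2-TZVP//B3LYP-D3(BJ)/def2-SVP in the gas phase, in enthalpy, above the separated molecules. Going from electronic energy to enthalpy at B3LYP-D3(BJ)/def2-SVP in the gas phase moves the barrier, counted from the separated molecules, by 0.3 kcal/mol: the two values count as about the same.

Free energy comes next, and with harmonic modes we arrive at a 25.8 kcal/mol barrier at ωB97M-V/def2-TZVP//B3LYP-D3(BJ)/def2-SVP in the gas phase, in free energy (harmonic, 1 atm), above the separated molecules. Going from electronic energy to free energy (harmonic, 1 atm) at B3LYP-D3(BJ)/def2-SVP in the gas phase raises the barrier, counted from the separated molecules, by 14.3 kcal/mol.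

Now we treat the low modes after Grimme, which brings us to a 26.3 kcal/mol barrier at ωB97M-V/def2-TZVP//B3LYP-D3(BJ)/def2-SVP in the gas phase, in free energy (low modes after Grimme, 1 atm), above the separated molecules. Going from electronic energy to free energy (low modes after Grimme, 1 atm) at B3LYP-D3(BJ)/def2-SVP in the gas phase raises the barrier, counted from the separated molecules, by 14.8 kcal/mol.

The standard state is the last thing we change on the board. With harmonic modes we now write a 23.9 kcal/mol barrier at ωB97M-V/def2-TZVP//B3LYP-D3(BJ)/def2-SVP in the gas phase, in free energy (harmonic, 1 M), above the separated molecules. Going from electronic energy to free energy (harmonic, 1 M) at B3LYP-D3(BJ)/def2-SVP in the gas phase raises the barrier, counted from the separated molecules, by 12.4 kcal/mol. With the low modes after Grimme we write a 24.4 kcal/mol barrier at ωB97M-V/def2-TZVP//B3LYP-D3(BJ)/def2-SVP in the gas phase, in free energy (low modes after Grimme, 1 M), above the separated molecules. Going from electronic energy to free energy (low modes after Grimme, 1 M) at B3LYP-D3(BJ)/def2-SVP in the gas phase raises the barrier, counted from the separated molecules, by 12.9 kcal/mol.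

Where does the step lead?

The step has a -75.5 kcal/mol reaction energy at ωB97M-V/def2-TZVP//B3LYP-D3(BJ)/def2-SVP in the gas phase, in electronic energy, between the minima at the two ends of the path.

It also shows a -65.7 kcal/mol reaction energy at B3LYP-D3(BJ)/def2-SVP in the gas phase, in electronic energy, between the minima at the two ends of the path.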